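Bonds to make and break in `N#Cc1ccc([C:9](/[CH:1]=[CH:4]\[CH:6]=[CH2:8])=[O:2])cc1>>N#Cc1ccc([C:9]2=[CH:1][CH:4]=[CH:6][CH2:8][O:2]2)cc1`: C8-O2 is the one new bond, and no bond breaks outright. The rest is a reshuffling along the chain. C9-O2 drops to a single bond, C8-C6 drops to a single bond, and C4-C1 drops to a single bond. C6-C4 rises to a double bond, and C1-C9 rises to a double bond.

Left side, then. The chain runs O2, C9, C1, C4, C6, C8, with double bonds at C9-O2, C4-C1 and C8-C6, separated by single bonds at C1-C9 and C6-C4. That makes it a ketone with a conjugated diene on one side of C9 and a para-cyanophenyl group on the other. C4-C1 is drawn cis: C9 and C6 stand on the same side of it. O2 is the ketone oxygen and C8 is a methylene end, and these two chain ends are the atoms that get joined.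

Right side. The six chain atoms now make up a ring, a pyran. O2 is a ring ether oxygen bonded to C9 and C8. C9 still carries the aryl group and now has its double bond to C1. C8 is a saturated ring carbon that keeps its two hydrogens. No hydrogen moves: C1, C4 and C6 have one each on both sides. Counting double bonds along the chain gives three on the left and two on the right, and the new C8-O2 single bond takes the place of the third. Neither structure has a formal charge, and the cyano group and the aryl ring are drawn alike on both sides. One molecule goes in and one comes out: an isomerisation by ring closure.

How high is the pass between the open ketone and the ring?

No structure was relaxed in a solvent: each number there rests on single points at the gas-phase geometries and is set against the gas phase; energies are electronic, at B3LYP-D3(BJ)/def2-SVP, the barrier counted from the minimum at the reactant end of the path; 0.5 kcal/mol or less counts as about the same. The calculation gives the ring closure a barrier of 16.3 kcal/mol in the gas phase. The path behind that barrier joins the open ketone to the pyran ring. In the conductor-like model acetonitrile raises the barrier by 0.4 kcal/mol and toluene raises it by 0.2 kcal/mol: both count as about the same as in the gas phase. In SMD acetonitrile lowers the barrier by 0.2 kcal/mol and toluene lowers it by 0.3 kcal/mol: both count as about the same as in the gas phase. For acetonitrile SMD leaves the barrier 0.6 kcal/mol below the conductor-like model's, the larger of the two gaps between the models. The charges are IAO charges. The labelled atoms are O2 and C9 of the ketone and C1, C4, C6 and C8 of the diene chain: C8-O2 forms, C6-C4 and C1-C9 rise to double bonds, and C8-C6, C4-C1 and C9-O2 drop to single bonds. The labelled atoms bear about as much charge, whatever its sign, at the transition state as at the reactant end of the path. In every 100 steps computed alike whose labelled atoms bear about as much charge, signs aside, at the transition state, acetonitrile in the conductor-like model lowers the barrier in 51, raises it in 16 and leaves it about the same in 33: this step belongs to the 33 with about the same barrier; in SMD acetonitrile leaves this step's barrier about the same.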